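The bonds to be made in `[CH2:1]=[CH:6][CH:2]=[O:7].C1CO[CH:8]=[CH:9]C1>>C1CO[C@H:8]2[CH2:1][CH:6]=[CH:2][O:7][C@H:9]2C1` are C1-C8 and O7-C9. The step drawn here, read from left to right, is a hetero-Diels-Alder reaction of a heterodiene with an alkene. The heterodiene is `[CH2:1]=[CH:6][CH:2]=[O:7]`, propenal, a chain of four atoms in which C1 and C6 are joined by a double bond, C6 and C2 by a single bond, and C2 and O7 by a double bond. C1 is a terminal methylene carbon with two hydrogens, C6 and C2 each carry one hydrogen, and O7 is the carbonyl oxygen. The alkene is `[CH:9]1=[CH:8]OCCC1`, a six-membered ring of five carbons and one oxygen, whose one double bond is C8-C9. C8 carries one hydrogen and the ring oxygen; C9 carries one hydrogen and a ring methylene group. C1-C6, C2-O7 and C8-C9 each drop to a single bond, and C6-C2 rises to a double bond. At the saddle point the six reacting atoms form a ring, endo: the rest of the ring that holds C8 and C9 points towards the inner carbons C6 and C2. The product `[CH:6]1=[CH:2][O:7][C@H:9]2CCCO[C@H:8]2[CH2:1]1` holds a new six-membered ring, which contains O7 and shares C8-C9 with the ring that came from the alkene. In this class two molecules meet at the saddle point; level, geometries and harmonic frequencies: B3LYP-D3(BJ)/def2-SVP; ideal gases, 298.15 K, 1 atm each; barriers count from the separated molecules. From electronic to Gibbs free energy a barrier adds three changes: zero-point energy, thermal enthalpy, and entropy times minus the temperature. This step's barrier goes from 23.0 kcal/mol in electronic energy to 37.4 kcal/mol in free energy: by +14.4 kcal/mol. +13.7 kcal/mol is the entropy term by itself: where two molecules moved and turned freely, one unit does so at the saddle point, and the rest has become vibration. 153 steps counted for the class: a median correction of +14.6 kcal/mol, four in five between +13.8 kcal/mol and +15.5 kcal/mol; this step's correction lies inside that range. The rule to carry over: electronic barrier plus 14.6 kcal/mol gives the barrier in free energy, within 0.9 kcal/mol for at least four in five counted steps. Tried on this step: 23.0 kcal/mol and 14.6 kcal/mol add up to 37.6 kcal/mol; the calculation gives 37.4 kcal/mol: 0.2 kcal/mol off, inside the margin. With the geometries unchanged, a better level, ωB97M-V/def2-TZVP, gives this step an electronic barrier of 30.3 kcal/mol.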